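`CS(=O)(=O)[N:5]=[N+:4]=[N-:2].N#C/[CH:7]=[CH:9]\C#N`

Note to self: start with the ring that the reacting atoms form at the saddle point, five atoms, N5, N4, N2, C9 and C7. The step as drawn, with those atoms labelled: `CS(=O)(=O)[N:5]=[N+:4]=[N-:2].N#C/[CH:7]=[CH:9]\C#N>>CS(=O)(=O)[N:5]1[N:4]=[N:2][C@H:9](C#N)[C@@H:7]1C#N`. The step drawn here, read from left to right, is a 1,3-dipolar cycloaddition of an azide to an alkene.

Left side first. In the azide, N5 carries the methylsulfonyl group, N4 has the formal plus charge and N2 the formal minus charge. In the alkene, C7 and C9 are joined by the double bond, and each carries one cyano group and one hydrogen. Now the right side. Two bonds form, N5-C7 and N2-C9, and these tie the two molecules into one ring. C7-C9 drops to a single bond. N5-N4 drops to a single bond too. The product as drawn has a double bond between N4 and N2.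

The drawings carry no energies, so the questions stay open. How high does the saddle point stand above the two molecules? What is the energy of the whole step? And how far do those numbers differ from level to level?

The saddle point and the minima on both sides were optimised at B3LYP-D3(BJ)/def2-SVP in gas phase; every other level here is a single point on those geometries. Energies are given in electronic energy at B3LYP-D3(BJ)/def2-SVP in the gas phase and a barrier is counted from the separated molecules, unless something else is named.

Begin with the level of the geometry. For the barrier, the calculation gives a 15.4 kcal/mol barrier in electronic energy above the separated molecules at B3LYP-D3(BJ)/def2-SVP in the gas phase. The whole step comes with a reaction energy that comes to -14.2 kcal/mol in electronic energy between the separate, relaxed molecules of the two sides at B3LYP-D3(BJ)/def2-SVP in the gas phase.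

Next is B3LYP-D3(BJ)/6-31G(d), where the basis set is the one thing that differs from the level of the geometry. Single points there give a 15.1 kcal/mol barrier in electronic energy above the separated molecules at B3LYP-D3(BJ)/6-31G(d)//B3LYP-D3(BJ)/def2-SVP in the gas phase. For the whole step they return a reaction energy that comes to -14.6 kcal/mol in electronic energy between the separate, relaxed molecules of the two sides at B3LYP-D3(BJ)/6-31G(d)//B3LYP-D3(BJ)/def2-SVP in the gas phase. Set against B3LYP-D3(BJ)/def2-SVP, B3LYP-D3(BJ)/6-31G(d)//B3LYP-D3(BJ)/def2-SVP moves the barrier, counted from the separated molecules, by 0.3 kcal/mol: the two values count as about the same; both barriers are in electronic energy in the gas phase.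

Then M06-2X/6-311+G(d,p), with another functional and another basis set. On the saddle point, these single points yield a 20.0 kcal/mol barrier in electronic energy above the separated molecules at M06-2X/6-311+G(d,p)//B3LYP-D3(BJ)/def2-SVP in the gas phase. On the two ends of the step, they yield a reaction energy that comes to -19.0 kcal/mol in electronic energy between the separate, relaxed molecules of the two sides at M06-2X/6-311+G(d,p)//B3LYP-D3(BJ)/def2-SVP in the gas phase. Set against B3LYP-D3(BJ)/def2-SVP, M06-2X/6-311+G(d,p)//B3LYP-D3(BJ)/def2-SVP raises the barrier, counted from the separated molecules, by 4.6 kcal/mol; both barriers are in electronic energy in the gas phase.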